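What sits on the reacting atoms? In `O=c1[cH:7][cH:3][cH:1][cH:2]o1`, C2 carries the ring oxygen and C7 stands next to the carbonyl carbon. In `[CH2:8]=[CH:6]CCC`, C6 carries the propyl group and C8 is a bare methylene end. The step as drawn is `O=c1o[cH:2][cH:1][cH:3][cH:7]1.CCC[CH:6]=[CH2:8]>>CCC[C@H:6]1[C@H:2]2OC(=O)[C@H:7]([CH:3]=[CH:1]2)[CH2:8]1`. As drawn, from left to right, this step is a Diels-Alder reaction of a 2-pyrone with an alkene. Two bonds form, C2-C6 and C7-C8, and the product is a bridged bicyclic lactone.

What could be said of the energy from these structures alone? The forecaster reasoned that neither partner was strongly activated. It argued that the ring would have to give up some delocalization on the way to the saddle point. It also thought an alkyl alkene would offer a weak frontier-orbital match. A barrier above that of an activated partner was therefore expected. For the overall change, the forecaster reasoned that turning two pi bonds into two sigma bonds should release energy. It argued that the conjugation lost by the ring and the bridged shape of the product would eat into that gain. It expected a moderately downhill reaction.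

What must be fixed before any number can be trusted to mean something? Here energies are given in electronic energy at ωB97M-V/def2-TZVP//B3LYP-D3(BJ)/def2-SVP in the gas phase and a barrier is counted from the separated molecules, unless something else is named. For the climb to the saddle point, the calculation arrives at a barrier that comes to 21.2 kcal/mol in electronic energy above the separated molecules at ωB97M-V/def2-TZVP//B3LYP-D3(BJ)/def2-SVP in the gas phase. The blind forecast of 27.0 kcal/mol for the barrier in electronic energy above the separated molecules at ωB97M-V/def2-TZVP//B3LYP-D3(BJ)/def2-SVP in the gas phase was 5.8 kcal/mol too high.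

Is that the only figure one may call the barrier? Counting zero-point motion leads to a barrier that comes to 22.8 kcal/mol in electronic energy with zero-point energy above the separated molecules at ωB97M-V/def2-TZVP//B3LYP-D3(BJ)/def2-SVP in the gas phase. Enthalpy brings a barrier that comes to 22.0 kcal/mol in enthalpy above the separated molecules at ωB97M-V/def2-TZVP//B3LYP-D3(BJ)/def2-SVP in the gas phase. Free energy is the next question, and its answer is a barrier that comes to 36.0 kcal/mol in free energy (harmonic, 1 atm) above the separated molecules at ωB97M-V/def2-TZVP//B3LYP-D3(BJ)/def2-SVP in the gas phase. The treatment of low modes after Grimme places each vibration's entropy between that of a harmonic oscillator and that of a free rotor, closer to the rotor the softer the vibration, while zero-point energy and enthalpy stay harmonic. That treatment yields a barrier that comes to 36.5 kcal/mol in free energy (low modes after Grimme, 1 atm) above the separated molecules at ωB97M-V/def2-TZVP//B3LYP-D3(BJ)/def2-SVP in the gas phase. A change of standard state leads to a barrier that comes to 34.1 kcal/mol in free energy (harmonic, 1 M) above the separated molecules at ωB97M-V/def2-TZVP//B3LYP-D3(BJ)/def2-SVP in the gas phase. With the low modes handled after Grimme, the same change brings a barrier that comes to 34.6 kcal/mol in free energy (low modes after Grimme, 1 M) above the separated molecules at ωB97M-V/def2-TZVP//B3LYP-D3(BJ)/def2-SVP in the gas phase.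

What happens when the geometries stay and the method changes? On the geometries optimised at B3LYP-D3(BJ)/def2-SVP, the saddle point's and those of the minima on both sides, the barrier in electronic energy above the separated molecules in the gas phase comes to 17.1 kcal/mol at B3LYP-D3(BJ)/def2-SVP, 26.1 kcal/mol at B3LYP/6-31G(d), 18.7 kcal/mol at M06-2X/6-311+G(d,p), 20.1 kcal/mol at ωB97X-D/def2-SVP and 21.2 kcal/mol at ωB97M-V/def2-TZVP. Set against the geometry's own level, from B3LYP-D3(BJ)/def2-SVP to B3LYP/6-31G(d)//B3LYP-D3(BJ)/def2-SVP the barrier, counted from the separated molecules, rises by 9.0 kcal/mol; both barriers are in electronic energy in the gas phase. For the next pairing, from B3LYP-D3(BJ)/def2-SVP to M06-2X/6-311+G(d,p)//B3LYP-D3(BJ)/def2-SVP the barrier, counted from the separated molecules, rises by 1.6 kcal/mol; both barriers are in electronic energy in the gas phase. For the third pairing, from B3LYP-D3(BJ)/def2-SVP to ωB97X-D/def2-SVP//B3LYP-D3(BJ)/def2-SVP the barrier, counted from the separated molecules, rises by 3.0 kcal/mol; both barriers are in electronic energy in the gas phase.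

And where does the step lead? The geometry's own level yields a -20.8 kcal/mol reaction energy in electronic energy between the minima at the two ends of the path at B3LYP-D3(BJ)/def2-SVP in the gas phase. The path has a -26.9 kcal/mol reaction energy in electronic energy between the minima at the two ends of the path at ωB97M-V/def2-TZVP//B3LYP-D3(BJ)/def2-SVP in the gas phase. The two sides show a -31.1 kcal/mol reaction energy in electronic energy between the separate, relaxed molecules of the two sides at ωB97M-V/def2-TZVP//B3LYP-D3(BJ)/def2-SVP in the gas phase. The blind forecast of -17.0 kcal/mol for the reaction energy in electronic energy between the separate, relaxed molecules of the two sides at ωB97M-V/def2-TZVP//B3LYP-D3(BJ)/def2-SVP in the gas phase was 14.1 kcal/mol too high.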